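Start with what the forecaster could see, and what it could not. It saw the structures, the bonds that change, the level and the medium, and it saw not one number of the calculation. You get the same view: `CC(=O)[C:1]1=[CH:9][C@@H:3](C)[O:7][C:5](=O)[CH2:2]1>>CC(=O)[C:1](/[CH:9]=[CH:3]\C)=[CH2:2].O=[C:5]=[O:7]`. The step drawn here, read from left to right, is a retro-hetero-Diels-Alder loss of carbon dioxide from a 3,6-dihydro-2-pyranone to a diene.

Read the left side slowly. The six-membered ring runs through C1, C9, C3, O7, C5 and C2. C1 carries the acetyl group, C3 carries the methyl group, and C5 is the ring's carbonyl carbon. Two bonds break: C2-C5 and C3-O7. On the right side, C2-C1 and C9-C3 have each risen to a double bond, and C1-C9 has dropped to a single bond. O7-C5 has risen to a double bond, and those two atoms leave as carbon dioxide.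

What would you expect from the structures alone? The forecaster reasoned that the acetyl group should help with the electron density building at C1 and C2, and that the methyl group should help at C3 as C3-O7 stretched. The forecaster judged that both groups would favour the same motion and would keep the barrier in check.

Should the two breaking bonds stretch alike? The forecaster argued that the carbon-oxygen bond would be the weaker and the more polar, and that the oxygen could carry charge as it detached. C3-O7 should therefore stand further along than C2-C5, with the greater stretch. The forecaster reasoned that both bonds would be clearly stretched with the fragments still bound, and that the transition state should sit near the middle of the path.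

Now to the calculation, beginning with the carbon-carbon bond that breaks. Its computed distances are a C2-C5 distance of 1.52 Å at the reactant end of the path, then a C2-C5 distance of 1.76 Å at the transition state. The forecast of 2.05 Å for C2-C5 is 0.29 Å longer than the calculated value.

What about the carbon-oxygen bond? The optimised structures give a C3-O7 distance of 1.44 Å at the reactant end of the path, then a C3-O7 distance of 2.26 Å at the transition state. The forecast of 2.25 Å for C3-O7 is 0.01 Å shorter than the calculated value and counts as a hit.

How far has each bond come? For that you need one convention: charges are IAO charges and bond orders are Wiberg bond orders in the IAO basis, at B3LYP-D3(BJ)/def2-SVP. The two breaking bonds show a bond order of 0.62 for C2-C5 at the transition state and a bond order of 0.24 for C3-O7. Around the carbon chain you find a bond order of 1.25 for C2-C1, a bond order of 1.43 for C9-C3 and a bond order of 1.42 for C1-C9. The departing carbon dioxide unit has a bond order of 1.52 for O7-C5. C2-C5 stands at 35% of its change in bond order, and C3-O7 stands at 74% of its change in bond order. The two breaking bonds have made 55% of their change in bond order on average. The blind forecast that the transition state would be central holds: the transition state is central.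

Now the course of the step. The path runs in one stage. Along the path C2-C5 lags behind C3-O7.

That leaves the energies. Barriers are counted from the minimum at the reactant end of the path; unless something else is named they are given in electronic energy, in the gas phase, at ωB97M-V/def2-TZVP//B3LYP-D3(BJ)/def2-SVP. Across the whole step you have a 0.8 kcal/mol reaction energy in electronic energy between the minima at the two ends of the path at ωB97M-V/def2-TZVP//B3LYP-D3(BJ)/def2-SVP in the gas phase. And how high is the climb? The barrier in electronic energy above the minimum at the reactant end of the path in the gas phase, always with the saddle point and the minima on both sides as optimised at B3LYP-D3(BJ)/def2-SVP, comes to 43.0 kcal/mol at B3LYP-D3(BJ)/def2-SVP, 46.3 kcal/mol at PBE0-D3(BJ)/def2-TZVP, 47.1 kcal/mol at ωB97X-D/6-311+G(d,p), 48.5 kcal/mol at ωB97X-D/def2-TZVP and 49.7 kcal/mol at ωB97M-V/def2-TZVP. The blind forecast of 34.0 kcal/mol for the barrier in electronic energy above the minimum at the reactant end of the path at ωB97M-V/def2-TZVP//B3LYP-D3(BJ)/def2-SVP in the gas phase lies 15.7 kcal/mol under the calculated value.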